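Notes to self on this diazo step. Start at the reactant end, where every bond still stands as drawn on the left side of the reaction: `CC[C:9](C(=O)OC)=[N+:3]=[N-:8].c1cc([C:5]#[CH:7])ccn1>>CC[C@:9]1(C(=O)OC)[N:3]=[N:8][CH:7]=[C:5]1c1ccncc1`. The step drawn here, read from left to right, is a 1,3-dipolar cycloaddition of a diazo compound to an alkyne.

On the left, C9 carries an ethyl group and a methyl ester group and is doubly bonded to N3, and N3 is doubly bonded to the terminal nitrogen N8, with a formal plus on N3 and a formal minus on N8. In the other partner, C5 carries the pyridine ring, through the ring carbon opposite the ring nitrogen, and is triply bonded to C7, the terminal carbon with its one hydrogen. Two bonds form: C9-C5 and N8-C7. That closes a ring of five atoms, C9, N3, N8, C7 and C5, with the formal charges gone on the right. C9-N3 drops to a single bond. C5-C7 is drawn triple on the left and double on the right. N3 and N8 stay bonded to each other, drawn double on both sides. C9 keeps its ethyl and ester groups, C7 keeps its hydrogen, and C5 keeps the pyridine ring, whose nitrogen stays untouched in the drawing.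

For the climb, energies are given in electronic energy at B3LYP-D3(BJ)/def2-SVP in the gas phase and a barrier is counted from the complex of the two partners, unless something else is named. Also, by bond order is meant the Wiberg bond order in the IAO basis.

Take C9-C5 and N8-C7 on the way up: once 25% of the stretch of the path in which the bonds change lies behind, the electronic energy at B3LYP-D3(BJ)/def2-SVP in the gas phase has come to 20.7 kcal/mol above the complex of the two partners; C9-C5 measures 2.46 Å (bond order 0.15), N8-C7 measures 2.22 Å (0.22).

Where does the transition state lie? The transition state lies at 36% of the stretch of the path in which the bonds change.

How high is that transition state? The calculation finds a barrier that comes to 22.4 kcal/mol in electronic energy above the complex of the two partners at B3LYP-D3(BJ)/def2-SVP in the gas phase. Beside it stands a barrier that comes to 24.2 kcal/mol in electronic energy above the complex of the two partners at ωB97M-V/def2-TZVP//B3LYP-D3(BJ)/def2-SVP in the gas phase.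

Is it early or late? Early or late is judged here by the bond orders: on average the two forming bonds have come 29% of their way at the transition state (early under 40%, late over 60%), which makes it early; the place on the way, in per cent of the stretch, is a second measure.

At the transition state the reacting atoms form a ring of five atoms, and the ester carbonyl group on C9 is s-trans, its oxygen on the side of its bond to C9 away from the double bond C9-N3. The path has a single stage.

Now C9-C5 and N8-C7 again, on the descent: once 96% of the stretch of the path in which the bonds change lies behind, the electronic energy at B3LYP-D3(BJ)/def2-SVP in the gas phase has come to 23.6 kcal/mol below the complex of the two partners; C9-C5 measures 1.64 Å (bond order 0.90), N8-C7 measures 1.47 Å (1.06).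

The path goes on beyond the point at 96% of that stretch: the energy there is still 13.2 kcal/mol above the minimum at the product end of the path. The step has a reaction energy of -36.8 kcal/mol in electronic energy between the minima at the two ends of the path at B3LYP-D3(BJ)/def2-SVP in the gas phase.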